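`C#[C:7][C@@H:1](C[OH:6])[CH:4]=[O:2]>>C#[C:7][C@H:4]([OH:2])[C@H:1]1C[O:6]1` sets out the change in bonding. The reactant as drawn is an open chain whose central carbon carries an ethynyl group, an aldehyde group and a hydroxymethyl group; the product is a secondary alcohol bearing the ethynyl group next to a three-membered ring of two carbons and one oxygen. C4-C7, O6-C1 and O2-H6 form, whereas C1-C7 and O6-H6 break. At the transition state the reacting atoms form a ring of six atoms.

The Wiberg bond orders (IAO basis, at B3LYP-D3(BJ)/def2-SVP) of the bonds that change, each at the reactant end of the path, at the transition state and at the product end: C4-C7 0.01, 0.84, 1.03; O6-C1 0.04, 0.32, 0.94; O2-H6 0.04, 0.27, 0.83; C1-C7 1.04, 0.28, 0.01; O6-H6 0.83, 0.60, 0.03; C4-O2 1.92, 1.20, 0.98. Over the bonds that form or break (C4-C7, O6-C1, O2-H6, C1-C7 and O6-H6), and not over those that only change their order, the synchronicity at the transition state comes to 0.71; at 1 all of them would have gone through the same share of their change in bond order.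

Atom by atom, the IAO charge, at B3LYP-D3(BJ)/def2-SVP, in e at the reactant end of the path, the transition state, the product end: C7 -0.04, -0.03, -0.03; C1 -0.18, 0.05, 0.06; O6 -0.54, -0.47, -0.41; H6 0.34, 0.33, 0.34; O2 -0.37, -0.62, -0.53; C4 0.28, 0.15, 0.08. O2 is the oxygen of the aldehyde group in the reactant and the oxygen of the hydroxyl group in the product, bonded to C4 throughout, and among the named atoms O2 has become more negative by 0.25 e on the way to the transition state, more than any other. C1 is the central carbon of the chain, the atom from which the ethynyl group departs and which becomes a member of the three-membered ring; on the way to the transition state C1 has become more positive by 0.23 e: the largest such shift among the named atoms. The Wiberg orders of an atom's own changing bonds, summed at the reactant end of the path, then at the transition state, then at the product end: O2 (O2-H6 and C4-O2): 1.96, 1.47, 1.81, with its lowest value at the transition state; C1 (O6-C1 and C1-C7): 1.08, 0.60, 0.95, with its lowest value at the transition state.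

For the passage of the ethynyl group from the central carbon to the aldehyde carbon, joined in the same step with the closure of the oxygen ring and the hydrogen transfer between the two oxygens, the calculation gives a barrier of 79.9 kcal/mol in electronic energy above the minimum at the reactant end of the path at ωB97M-V/def2-TZVP//B3LYP-D3(BJ)/def2-SVP in the gas phase.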